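`O=[C:2]([CH:7]=[N+:9]=[N-:8])[CH2:3]C1CCCC1`

Three bonds have to be made or broken here: C3-C7 forms, while C3-C2 and C7-N9 break, in `O=[C:2]([CH:7]=[N+:9]=[N-:8])[CH2:3]C1CCCC1>>[N:8]#[N:9].O=[C:2]=[CH:7][CH2:3]C1CCCC1`. The step drawn here, read from left to right, is a Wolff rearrangement. The reactant, `[N-:8]=[N+:9]=[CH:7][C:2](=O)[CH2:3]C1CCCC1`, is a diazo ketone. Its carbonyl carbon, C2, carries the oxygen and two carbon neighbours. One neighbour is C7, a carbon with one hydrogen and the diazo group; the other is C3, a methylene carbon. C7 is bound to N9, which carries the formal positive charge, and N9 is bound to the end nitrogen N8, which carries the formal negative charge. C7-N9 and N9-N8 are both drawn as double bonds. C3 carries two hydrogens and a cyclopentyl group. That saturated ring has five carbons and is drawn the same on both sides of the arrow.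

The step turns one molecule into two. C7-N9 breaks, and the two nitrogens leave as `[N:8]#[N:9]`, a neutral molecule in which N9-N8 is drawn as a triple bond. C3-C2 breaks and C3-C7 forms, and the methylene carbon with its cyclopentyl group now stands on C7. C2-C7 rises to a double bond. The other product, `O=[C:2]=[CH:7][CH2:3]C1CCCC1`, is a ketene, and what is new in it is the run of two double bonds from the oxygen through C2 to C7: C2 now bears the oxygen and C7, and C7 bears one hydrogen and C3. Neither product carries a formal charge.

The geometries come from B3LYP-D3(BJ)/def2-SVP; the barriers, electronic energies in the gas phase, count from the reactant at its lowest located minimum. 43.6 kcal/mol at B3LYP-D3(BJ)/def2-SVP, 37.7 kcal/mol at B3LYP-D3(BJ)/def2-TZVP: this step's barrier moves by -5.9 kcal/mol between the two. Its class, 101 steps computed alike, has a median of -5.7 kcal/mol for that change, with eight of ten from -6.2 kcal/mol to -4.9 kcal/mol: this step lies inside that span. What to allow for on a next step of this class computed alike: 0.8 kcal/mol around the barrier at B3LYP-D3(BJ)/def2-SVP with the class's median added, as in eight of ten or more of these steps. This step's own sum, 37.9 kcal/mol, misses its barrier at B3LYP-D3(BJ)/def2-TZVP by 0.2 kcal/mol: within the allowance; without the median added the miss is 5.9 kcal/mol; this step is itself among the 101 steps counted.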